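`C[S@@H+:9][Si-:5](C1CC1)C1CC1`

Two cyclopropyl groups sit on silicon, Si5, and next to it, on sulfur, S9, sit a methyl group and the hydrogen H9: `C[S@@H+:9][Si-:5](C1CC1)C1CC1>>C[S:9][SiH:5](C1CC1)C1CC1`.

As drawn, from left to right, this step is a shift of a hydrogen from sulfur to silicon in the Lewis adduct of a silylene with a single thiol molecule, the second half of the insertion into the S-H bond, computed in the gas phase.

On the left stands the adduct. Si5 has three bonds, to S9 and to one carbon of each cyclopropyl group, and is drawn with a formal negative charge. S9 also has three bonds, to the methyl carbon, to Si5 and to H9, and is drawn with a formal positive charge. On the right stands a neutral silane that carries a methylthio group. Si5 now has four bonds, to the same two ring carbons, to S9 and to the former H9. S9 has two bonds, to the methyl carbon and to Si5. H9 passes from sulfur to silicon: the S9-H9 bond breaks, and the Si5-H9 bond forms.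

Both levels are run on one set of geometries, from B3LYP-D3(BJ)/def2-SVP; the energies are electronic, in the gas phase; a reaction energy is the difference between the reactant and the product, each at its lowest located minimum. This step's reaction energy is -49.0 kcal/mol at B3LYP-D3(BJ)/def2-SVP and -50.9 kcal/mol at ωB97M-V/def2-TZVP: a shift of -1.9 kcal/mol. Within the class, over 141 counted steps, the median shift is -1.7 kcal/mol and eight of ten fall between -2.5 kcal/mol and -0.9 kcal/mol; this step is among those counted and lies inside that span. With a further step of this class in hand, the class's rule gives that step's reaction energy at ωB97M-V/def2-TZVP as the one at B3LYP-D3(BJ)/def2-SVP less 1.7 kcal/mol; 0.8 kcal/mol is the margin, as far as that span reaches from the median; what the margin covers is the shift's spread among the counted steps, not the error of either level. Applied to this step, the rule turns -49.0 kcal/mol into -50.7 kcal/mol (less 1.7 kcal/mol), against -50.9 kcal/mol at ωB97M-V/def2-TZVP; the difference, 0.2 kcal/mol, is inside the margin; taken over unchanged, the value at B3LYP-D3(BJ)/def2-SVP would lie 1.9 kcal/mol from the one at ωB97M-V/def2-TZVP.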